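Bonds to make and break in `[N-:5]=[N+:8]=[O:7].CC(=O)C1=CC(=O)[CH:4]=[CH:1]C1=O>>CC(=O)C1=CC(=O)[C@H:4]2[N:5]=[N:8][O:7][C@H:1]2C1=O`: O7-C1 and N5-C4 form, while O7-N8 and C1-C4 each drop to a single bond. The step drawn here, read from left to right, is a 1,3-dipolar cycloaddition of nitrous oxide to an alkene. Nitrous oxide `[N-:5]=[N+:8]=[O:7]` is a three-atom chain: terminal N5 carries the formal negative charge, central N8 carries the formal positive charge, and O7 is the other terminus, double-bonded to N8. The quinone `CC(=O)C1=CC(=O)[CH:4]=[CH:1]C1=O` is a benzoquinone with an acetyl group: a six-membered ring with two ring carbonyls para to each other. C1 and C4 are the adjacent carbons of its unsubstituted ring double bond, each with one hydrogen and each bonded to a ring carbonyl carbon. The other ring double bond has the acetyl group on one of its carbons, and that carbon is the direct neighbour of the carbonyl on C1. The product `CC(=O)C1=CC(=O)[C@H:4]2[N:5]=[N:8][O:7][C@H:1]2C1=O` has a new five-membered ring of C1, C4, N5, N8 and O7, fused to the six-membered ring along C1-C4. C1 now bears O7 and a hydrogen, C4 bears N5 and a hydrogen, and the formal charges on N5 and N8 are gone. On geometries from B3LYP-D3(BJ)/def2-SVP throughout: electronic energies in the gas phase, with barriers from the separated molecules. This step's barrier is 31.6 kcal/mol at B3LYP/def2-SVP and 26.1 kcal/mol at B3LYP-D3(BJ)/def2-SVP: it moves by -5.5 kcal/mol. For that change the class's median is -5.7 kcal/mol over 79 steps computed alike; eight of ten lie between -6.5 kcal/mol and -4.7 kcal/mol; this step lies inside that span. The barrier at B3LYP-D3(BJ)/def2-SVP of a next step computed alike is estimated by its barrier at B3LYP/def2-SVP with the class's median added, give or take 1.0 kcal/mol: of the steps counted, eight of ten or more bear that out. This step's own two misses: 5.5 kcal/mol with nothing added, 0.2 kcal/mol with the median added (25.9 kcal/mol against 26.1 kcal/mol); the second is within the allowance. This step is one of the 79 steps counted.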